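`Br[C:4](=[CH2:5])[CH:3]=[O:1].CCO[CH:6]=[CH2:7]`

The ring of atoms in which the bonds change has six members, O1, C3, C4, C5, C7 and C6, and it closes in this reaction: `Br[C:4](=[CH2:5])[CH:3]=[O:1].CCO[CH:6]=[CH2:7]>>CCO[C@@H:6]1[O:1][CH:3]=[C:4](Br)[CH2:5][CH2:7]1`. The step drawn here, read from left to right, is a hetero-Diels-Alder reaction of a heterodiene with an alkene. On the left stand two molecules. One is the unsaturated aldehyde `[CH2:5]=[C:4](Br)[CH:3]=[O:1]`, a chain that runs from the carbonyl oxygen O1 through the carbonyl carbon C3 and then C4 to the methylene end C5. The other is ethyl vinyl ether, `[CH2:7]=[CH:6]OCC`, whose two alkene carbons are C6 and the methylene end C7. On the right stands one molecule, `CCO[C@H:6]1[CH2:7][CH2:5][C:4](Br)=[CH:3][O:1]1`, a six-membered ring of five carbons and one oxygen. Two new sigma bonds join the two starting molecules: C5-C7 forms between the two methylene ends, and O1-C6 forms between the carbonyl oxygen and the alkene carbon that carries the ethoxy group. C3-O1 drops to a single bond. C5-C4 drops to a single bond, and C7-C6 drops to a single bond as well. C4-C3 rises to a double bond. The bromine atom is on C4, one end of that new double bond. C6 is a new stereocentre, drawn with one defined configuration. The level is B3LYP-D3(BJ)/def2-SVP in the gas phase, for geometries and harmonic frequencies too; for both reaction energies the reactant side's energy is taken off the product side's: a difference between the separate, relaxed molecules of the two sides; in this class two molecules become one; each species counts as an ideal gas at 1 atm, 298.15 K. The electronic reaction energy of this step, -36.2 kcal/mol, becomes -17.5 kcal/mol in free energy: the correction amounts to +18.7 kcal/mol. The entropy term alone comes to +14.4 kcal/mol: the product is one molecule where two moved and turned freely, and that motion is now vibration; the rest of the correction, +4.3 kcal/mol, is zero-point energy and thermal enthalpy. Class aside, over 22,021 computed steps in which two molecules become one, none larger than 28 non-hydrogen atoms, the corrections centre on a median of +18.1 kcal/mol, with four in five between +16.1 kcal/mol and +19.7 kcal/mol; a step of an unknown class can go by this: add 18.1 kcal/mol to its electronic reaction energy, give or take 2.0 kcal/mol. The margin is too narrow for some kinds of joining, though, whose correction is only about 15 kcal/mol. +19.1 kcal/mol is the median correction of 174 counted steps of this one class; four in five of them lie from +18.3 kcal/mol to +19.8 kcal/mol; this step lies inside that range. Knowing the class sharpens the estimate: add 19.1 kcal/mol to the electronic reaction energy of a further step to reach the one in free energy, margin 0.8 kcal/mol, as far as that range reaches from the median; a margin here is on the correction alone, not on the reaction energy's own accuracy. Worked on this step, the rule by the count of molecules gives -18.1 kcal/mol; computed: -17.5 kcal/mol; 0.6 kcal/mol apart, inside the count's margin of 2.0 kcal/mol. The class's rule, worked likewise: -36.2 kcal/mol plus 19.1 kcal/mol gives -17.1 kcal/mol, 0.4 kcal/mol from the computed -17.5 kcal/mol, inside the class's margin of 0.8 kcal/mol; of the two the class's rule lands nearer.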